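Notes to self, start with the drawing: `CCC[C:1]1=[CH:9][CH2:6][CH:10]=[C:4](C)[CH2:11]1>>CCC[c:1]1[cH:9][cH:6][cH:10][c:4](C)[cH:11]1.[H][H]`. The reacting carbons are C6 and C11, the two ring methylene carbons of `CCC[C:1]1=[CH:9][CH2:6][CH:10]=[C:4](C)[CH2:11]1`, and two ring atoms separate them on either path round the six-membered ring. As drawn, from left to right, this step is a loss of dihydrogen from a cyclohexa-1,4-diene to an arene. C11 stands between the two substituted ring carbons: C1 bears the propyl group and C4 bears the methyl group. C6 has C9 and C10 as neighbours, and each of these bears one hydrogen and no substituent. Of the two hydrogens on each methylene carbon, these notes name one: H6 on C6 and H11 on C11. Those are the two that leave. The C6-H6 bond breaks, the C11-H11 bond breaks, and the new H6-H11 bond forms, which gives `[H][H]` as the second product. The double bonds of the diene are C9-C1 and C4-C10. What is new in `CCC[c:1]1[cH:9][cH:6][cH:10][c:4](C)[cH:11]1` is the arene ring: those two are no longer localised double bonds, C6-C9, C6-C10, C1-C11 and C11-C4 gain double-bond character, and C6 and C11 each bear one hydrogen.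

One level throughout, B3LYP-D3(BJ)/def2-SVP, geometries and harmonic frequencies included; 298.15 K, an ideal gas at 1 atm; in this class one molecule passes through the saddle point; each barrier is taken from the reactant at its lowest located minimum. A free energy of activation holds more than the electronic barrier: the changes in zero-point energy and thermal enthalpy, and the entropy change times minus the temperature. A correction of -4.1 kcal/mol leads from this step's barrier of 46.5 kcal/mol in electronic energy to 42.4 kcal/mol in free energy. Over 107 counted steps of the class: a median correction of -4.0 kcal/mol, -4.4 kcal/mol to -3.6 kcal/mol for four in five; this step's correction lies inside that range. The rule to carry over: electronic barrier less 4.0 kcal/mol gives the barrier in free energy, within 0.4 kcal/mol for at least four in five counted steps. 46.5 kcal/mol less 4.0 kcal/mol leaves 42.5 kcal/mol; computed: 42.4 kcal/mol; the gap, 0.1 kcal/mol, lies inside the margin.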